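`C1CC1[S-:1].CC(C)[S:2][S:6]C`

Two bonds are on the board for us, S1-S2 and S2-S6, and the step as drawn is `C1CC1[S-:1].CC(C)[S:2][S:6]C>>CC(C)[S:2][S:1]C1CC1.C[S-:6]`. S1-S2 forms. S2-S6 breaks. On the left the formal negative charge stands on S1, and on the right it stands on S6. S2 carries an isopropyl group on both sides of the arrow, and S6 carries a methyl group. The anion on the left also holds a three-membered carbon ring. Every carbon-sulfur bond stays as drawn, and the whole change is confined to the three sulfur atoms.

The step drawn here, read from left to right, is a thiol-disulfide exchange, in which a thiolate attacks one sulfur of a disulfide and the other sulfur leaves as a thiolate. This calculation treats one thiolate anion and one disulfide in a continuum model of the solvent, with no explicit solvent molecule and with no thiol or added base.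

Now we want a height for the saddle point between these two ends, and we take our time over what that word asks of us. Where do we put the zero of the count? Do we start from the separated molecules, or from the complex that the partners form? What becomes of the height when we keep the structures and change the method? And what becomes of it when we change the continuum around them?

Energies are given in electronic energy at ωB97M-V/def2-TZVP//B3LYP-D3(BJ)/ma-def2-SVP (with p functions on hydrogen) in a conductor-like polarizable continuum model of water and a barrier is counted from the separated molecules, unless something else is named; the geometries were optimised in that medium too. For the step as drawn we have a barrier of 11.2 kcal/mol in electronic energy above the separated molecules at ωB97M-V/def2-TZVP//B3LYP-D3(BJ)/ma-def2-SVP (with p functions on hydrogen) in a conductor-like polarizable continuum model of water.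

Now we take the other zero. From there the saddle point carries a barrier of 15.1 kcal/mol in electronic energy above the complex of the two partners at ωB97M-V/def2-TZVP//B3LYP-D3(BJ)/ma-def2-SVP (with p functions on hydrogen) in a conductor-like polarizable continuum model of water.

That makes two zeros for one saddle point. How far apart do they lie with the method used for the optimised geometries?

Counted from the complex of the two partners the barrier in electronic energy at B3LYP-D3(BJ)/ma-def2-SVP (with p functions on hydrogen) in a conductor-like polarizable continuum model of water is 3.8 kcal/mol higher than counted from the separated molecules. One caution: in a basis of this size each partner borrows the other's basis functions once the two are close, which lowers the complex and the transition state by a few kcal/mol against the separated molecules (basis-set superposition).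

Next we keep every structure as it is and change only the method. With the saddle point and the minima on both sides kept as optimised at B3LYP-D3(BJ)/ma-def2-SVP (with p functions on hydrogen), the barrier in electronic energy above the separated molecules in a conductor-like polarizable continuum model of water comes to 3.2 kcal/mol at B3LYP-D3(BJ)/ma-def2-SVP (with p functions on hydrogen), 5.2 kcal/mol at B3LYP-D3(BJ)/def2-TZVP, 13.0 kcal/mol at ωB97X-D/def2-TZVP and 11.2 kcal/mol at ωB97M-V/def2-TZVP.

Last comes the continuum model itself, one medium at a time. Going from the gas phase to a conductor-like polarizable continuum model of dichloromethane at B3LYP-D3(BJ)/ma-def2-SVP (with p functions on hydrogen), both on the geometries optimised in a conductor-like polarizable continuum model of water, in electronic energy, raises the barrier, counted from the separated molecules, by 16.0 kcal/mol. Next, going from the gas phase to a conductor-like polarizable continuum model of acetonitrile at B3LYP-D3(BJ)/ma-def2-SVP (with p functions on hydrogen), both on the geometries optimised in a conductor-like polarizable continuum model of water, in electronic energy, raises the barrier, counted from the separated molecules, by 17.5 kcal/mol. And for the medium of the geometries, going from the gas phase to a conductor-like polarizable continuum model of water at B3LYP-D3(BJ)/ma-def2-SVP (with p functions on hydrogen), both on the geometries optimised in a conductor-like polarizable continuum model of water, in electronic energy, raises the barrier, counted from the separated molecules, by 17.8 kcal/mol.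

Where does the step lead, once S6 has left with the charge?

The step has a reaction energy that comes to 1.4 kcal/mol in electronic energy between the minima at the two ends of the path at ωB97M-V/def2-TZVP//B3LYP-D3(BJ)/ma-def2-SVP (with p functions on hydrogen) in a conductor-like polarizable continuum model of water. The path shows a reaction energy that comes to 1.0 kcal/mol in electronic energy between the minima at the two ends of the path at B3LYP-D3(BJ)/ma-def2-SVP (with p functions on hydrogen) in a conductor-like polarizable continuum model of water.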